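In the reaction `C[C:8](C)=[S+:4][O-:9].COC(=O)[C:7](OC(C)=O)=[CH2:1]>>COC(=O)[C@:7]1(OC(C)=O)[C:8](C)(C)[S:4][O:9][CH2:1]1`, two bonds have to be made: C8-C7 and O9-C1. As drawn, from left to right, this step is a 1,3-dipolar cycloaddition of a sulfine (a thiocarbonyl oxide) to an alkene. In the sulfine, C8 is double-bonded to S4, and S4 is singly bonded to O9. S4 bears a formal positive charge and O9 a formal negative charge. C8 carries two methyl groups and no hydrogen. The alkene has its double bond between C7 and C1. C1 is a methylene end with two hydrogens. C7 has no hydrogen and bears two groups: an acetoxy group, joined through its oxygen, and a methoxycarbonyl group, joined through its carbonyl carbon. The new bonds pair the ends of the two molecules in one particular way: the dimethyl-substituted carbon C8 bonds to the doubly substituted alkene carbon C7, and the oxygen O9 bonds to the methylene end C1. C8-S4 drops to a single bond, and C7-C1 drops to a single bond. The product contains a new five-membered ring made of C7, C8, S4, O9 and C1, in which S4 and O9 are neutral as drawn. C7 is a stereocentre in this ring, bearing the acetoxy and methoxycarbonyl groups, and C1 is a ring methylene group bonded to O9. In this class two molecules meet at the saddle point; its barriers here are measured from the separated molecules, at B3LYP-D3(BJ)/def2-SVP, gas phase, on that level's own geometries and harmonic frequencies. A barrier with zero-point energy is the electronic barrier plus the change in the energy that vibrations retain at absolute zero. This step's barrier is 7.5 kcal/mol in electronic energy and 8.7 kcal/mol with zero-point energy: a correction of +1.2 kcal/mol. Counted over 491 of the class's steps, the correction has a median of +1.5 kcal/mol; the middle four fifths reach from +1.3 kcal/mol to +1.8 kcal/mol; the step told here lies under that range. For a further step of the class: its electronic barrier plus 1.5 kcal/mol, margin 0.3 kcal/mol: enough in at least four of five counted steps. Checked on this step itself: 9.0 kcal/mol from the rule, 8.7 kcal/mol from the calculation, a distance of 0.3 kcal/mol, inside the margin; the margin is the greater distance from the median to an end of the range, so a step past the end nearer the median may still fall inside it. A basis as small as def2-SVP describes oxidised sulfur poorly. This step's electronic barrier is better taken from ωB97M-V/def2-TZVP, which on the same geometries gives 19.3 kcal/mol.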